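Which bonds does this molecule lose when it splits in two, and where does the calculation place the step among others of its class?

In `O=[c:8]1[o:1][c:5](-c2ccc(-c3ccccc3F)cc2)[n:6][s:3]1>>O=[C:8]=[O:1].Fc1ccccc1-c1ccc([C:5]#[N+:6][S-:3])cc1`, C5 carries a benzene ring whose para position bears a phenyl ring, with a fluorine ortho to the link between those two rings, and C8 carries an exocyclic carbonyl oxygen; N6 and S3 carry no substituent outside the ring. As drawn, from left to right, this step is a loss of carbon dioxide from a 1,3,4-oxathiazol-2-one to a nitrile sulfide.

The reactant, `O=[c:8]1[o:1][c:5](-c2ccc(-c3ccccc3F)cc2)[n:6][s:3]1`, is one molecule built on a five-membered ring that holds one oxygen, one nitrogen, one sulfur and two carbons. Within that ring, O1 is bonded to C8 and to C5, C5 to N6, N6 to S3, and S3 to C8. The product side holds two separate molecules. The first, `O=[C:8]=[O:1]`, is carbon dioxide: C8 is doubly bonded to O1 and to the oxygen that was the carbonyl oxygen of the reactant. The second, `Fc1ccccc1-c1ccc([C:5]#[N+:6][S-:3])cc1`, is the nitrile sulfide, an open chain of C5, N6 and S3 attached through C5 to the aryl group. Its formal charges are positive on N6 and negative on S3.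

Two bonds break: C5-O1 and S3-C8. No bond forms between atoms that were apart in the reactant. C8-O1 rises to a double bond, and C5-N6 is drawn as a triple bond in the nitrile sulfide.

Both levels are run on one set of geometries, from B3LYP-D3(BJ)/def2-SVP; all energies are electronic energies in the gas phase; reaction energies are differences between the separate, relaxed molecules of the two sides. For this step the calculation gives a reaction energy of 14.4 kcal/mol at B3LYP-D3(BJ)/def2-SVP and of 21.8 kcal/mol at ωB97M-V/def2-TZVP, a shift of +7.4 kcal/mol. Within the class, over 261 counted steps, shifts run from +6.1 kcal/mol to +9.0 kcal/mol in eight cases of ten, with a median of +7.5 kcal/mol; among those counted, this step lies inside that span. As to a further step of the class, add 7.5 kcal/mol to its reaction energy at B3LYP-D3(BJ)/def2-SVP to estimate the one at ωB97M-V/def2-TZVP, give or take 1.5 kcal/mol (how far that span reaches from its median); it is the shift's spread that the margin measures: how near either level comes to the true value is another matter. Applied to this step, the rule turns 14.4 kcal/mol into 21.9 kcal/mol (plus 7.5 kcal/mol), against 21.8 kcal/mol at ωB97M-V/def2-TZVP, a gap of 0.1 kcal/mol, inside the margin.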